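Bonds to make and break, labels as in the drawing: `COC[C:2]#[N+:1][CH-:8]/[CH:7]=[N:3]/C>>COC[c:2]1[n:3](C)[cH:7][cH:8][n:1]1`. As drawn, from left to right, this step is a ring closure of a C-imidoyl nitrile ylide to an imidazole.

C2-N3 forms, the one new bond, and no pair of bonded atoms comes apart outright. The left side is an open chain: C2 carries a methoxymethyl group and is triple-bonded to N1, which has a formal plus charge. N1 is bonded to C8, which has a formal minus charge and one hydrogen. C8 is bonded to C7, which has one hydrogen and a double bond to N3, and N3 carries a methyl group. The right side is a neutral imidazole, a five-membered ring. Its ring atoms run C2, N3, C7, C8, N1. Written with localized bonds, C2-N1 drops to a double bond, C8-C7 rises to a double bond and C7-N3 drops to a single bond.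

By reaction energy is meant the difference between the reactant and the product, each at its lowest located minimum; the geometries come from B3LYP-D3(BJ)/def2-SVP and stay the same at both levels; the comparison is of electronic energies in the gas phase. This step's reaction energy is -57.0 kcal/mol at B3LYP/def2-SVP and -58.5 kcal/mol at B3LYP-D3(BJ)/def2-SVP; the shift is -1.5 kcal/mol. Over 77 counted steps of this class, the median shift is -2.1 kcal/mol, with eight of ten between -3.1 kcal/mol and -0.8 kcal/mol; this step is among those counted and lies inside that span. For a further step of this class, its reaction energy at B3LYP/def2-SVP less 2.1 kcal/mol stands for the one at B3LYP-D3(BJ)/def2-SVP, allowing 1.3 kcal/mol (how far that span reaches from its median); what the margin covers is the shift's spread among the counted steps, not the error of either level; the margin, 1.3 kcal/mol, is more than half of the median's 2.1 kcal/mol: the rule tells which way the reaction energy shifts rather than by how much. For this step the rule yields -57.0 kcal/mol less 2.1 kcal/mol, that is -59.1 kcal/mol; the value computed at B3LYP-D3(BJ)/def2-SVP is -58.5 kcal/mol, 0.6 kcal/mol away, inside the margin; taken over unchanged, the value at B3LYP/def2-SVP would lie 1.5 kcal/mol from the one at B3LYP-D3(BJ)/def2-SVP. On the same geometries the more reliable ωB97M-V/def2-TZVP gives this step a reaction energy of -65.8 kcal/mol.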